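A: Look at the reactant, `N/[C:5](=[N:3]/[H])[CH:4]=O`. C5 bears an amino group, a double bond to N3 and a single bond to C4. C4 is the carbon of a formyl group. N3 bears H3.

B: And the products?

A: `N[C:5]#[N:3]` and `O=[CH2:4]`. C4-H3 forms, while N3-H3 and C5-C4 break. In the drawings C5-N3 goes from double to triple. The amino group and the carbonyl oxygen keep their bonds.

B: So N3, C5, C4 and H3 are the reacting atoms, a ring of four. What would one expect from that alone?

A: The forecaster reasoned that a hydrogen handed over inside so small a ring has to move on a bent line. It thought that C5-C4 has to stretch while the nitrogen electrons meant for the triple bond are still tied up with H3. For these reasons the forecaster expected a costly step.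

B: And the two breaking bonds at the saddle point?

A: The forecaster expected C5-C4 to be further along than N3-H3. It argued that the fragments gain their relief by cleaving that bond, and, mistakenly, that C4 should thereby become electrophilic enough to take H3; taking a proton from nitrogen calls for a nucleophilic carbon. The forecaster pictured C5-C4 clearly stretched, and it pictured N3-H3 only partly stretched.

B: Then let us see the saddle point itself.

The RGD1 data set gives the saddle point and the energies: electronic energies at B3LYP-D3/TZVP in the gas phase, each side as the set optimised it, each molecule on its own. Ours, on the set's geometries, are the bond orders (Wiberg, IAO basis) and the IAO charges, at B3LYP-D3(BJ)/def2-SVP. The set assigned the saddle point to this reaction with a trained classifier, and it reports no path followed from it at a DFT level.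

A: The optimised saddle point shows 1.23 Å for C4-H3 and 1.64 Å for N3-H3 and 1.60 Å for C5-C4 at the transition state.

B: How does the carbon-carbon distance compare?

A: On that bond: the forecast of 2.05 Å for C5-C4 is 0.45 Å longer than the calculated value.

B: And the bond from nitrogen to hydrogen?

A: The forecast of 1.30 Å for N3-H3 is 0.34 Å shorter than the calculated value.

B: Lengths are one gauge. What do the bond orders say?

A: In shares of change, N3-H3 has made 76% of its change in bond order, and C5-C4 has made 23% of its change in bond order. The new bond has its own share: C4-H3 has made 68% of its change in bond order.

B: That speaks to the ranking of the two breaking bonds.

A: As to which of them has come further, the blind forecast that C5-C4 would be further along than N3-H3 at the transition state does not hold: N3-H3 is further along than C5-C4 at the transition state.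

B: Where does the saddle point stand between the two sides?

A: The three forming and breaking bonds have made 56% of their change in bond order on average at the transition state, and the saddle point is central.

B: Now the height.

A: The calculation finds a barrier above the reactant that comes to 84.8 kcal/mol.

B: Against what was said beforehand?

A: For the climb, the blind forecast of 54.0 kcal/mol for the barrier lies 30.8 kcal/mol under the calculated value.

B: And the two sides?

A: Between them lies a 25.1 kcal/mol reaction energy.

B: The way back?

A: For the back reaction the set has a reverse barrier of 59.6 kcal/mol above the separate products.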